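The forecaster could see the drawn structures, the list of bonds that change, the level and the medium; it could see no number of the calculation. The reaction is `N[CH:1]([C:5](=O)O)[CH2:9][OH:6]>>N[CH:1]=[CH2:9].O=[C:5](O)[OH:6]`. The reactant `N[CH:1]([CH2:9][OH:6])[C:5](=O)O` carries on C1 an amino group, a carboxyl group whose carbon is C5, and a methylene carbon C9 that bears the hydroxyl oxygen O6. On the product side stand two molecules, `[CH2:9]=[CH:1]N` and `O=[C:5](O)[OH:6]`. Between the two drawings C5-O6 forms, C1-C5 breaks and C9-O6 breaks, and C1-C9 rises to a double bond. The reacting atoms C1, C5, O6 and C9 make up a ring of four atoms at the transition state.

The forecaster reasoned that a four-membered arrangement of this kind should be costly, because the overlap for moving an oxygen from one carbon to another beside a cleaving carbon-carbon bond was thought to be poor. It reasoned that the amino group on C1 could support the developing double bond, and that the carboxyl group could take up a further oxygen. The forecaster concluded that these two features would moderate the cost, yet it expected a barrier in the range it held to be usual for thermal four-centre fragmentations of a neutral molecule. For the geometry, the forecaster expected both carbon-oxygen bonds to be stretched alike at the saddle point, one partly made and the other partly broken. The forecaster judged the products to be neither strongly above nor strongly below the reactant, so it expected a balanced, central transition state.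

The geometry of the saddle point comes before the energies. The calculation gives 1.58 Å for C5-O6 and 1.85 Å for C1-C5 and 1.97 Å for C9-O6 at the transition state. For what follows, by bond order is meant the Wiberg bond order in the IAO basis, by charge the IAO charge, at B3LYP-D3(BJ)/def2-SVP on the data set's geometries. At the four-membered ring the calculation gives a bond order of 0.67 for C5-O6 at the transition state and a bond order of 0.37 for C9-O6, beside a bond order of 0.51 for C1-C5. The bond between the two carbons that stay joined shows a bond order of 1.27 for C1-C9. On how far each carbon-oxygen bond has come: C5-O6 has made 62% of its change in bond order, and C9-O6 has made 62% of its change in bond order. For the third bond of the ring, C1-C5 has made 44% of its change in bond order. Over the set, the three forming and breaking bonds have made 56% of their change in bond order on average, and the calculation gives a synchronicity of 0.90 at the transition state. The charges at the ring atoms come out as 0.58 e on C5 at the transition state and -0.52 e on O6.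

Now the question of height can be put. On the convention: energies are given in electronic energy at B3LYP-D3/TZVP in the gas phase, unless something else is named, and a barrier is counted from the reactant as the data set optimised it on its own. The energies are the RGD1 data set's own, at B3LYP-D3/TZVP; the set assigned the saddle point to this reaction with a trained classifier and reports no path followed from it at a DFT level; bond orders and charges are ours, at B3LYP-D3(BJ)/def2-SVP on the data set's geometries. The calculation gives a barrier of 68.3 kcal/mol in electronic energy at B3LYP-D3/TZVP in the gas phase (above the reactant as the data set optimised it on its own). For the balance of the two sides it gives a reaction energy of 16.0 kcal/mol in electronic energy at B3LYP-D3/TZVP in the gas phase (between the molecules of the two sides, each as the data set optimised it on its own). The back reaction has a reverse barrier of 52.2 kcal/mol in electronic energy at B3LYP-D3/TZVP in the gas phase (above the separate products, each as the data set optimised it on its own).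

The guesses can then be taken one at a time. On the height: the blind forecast of 66.0 kcal/mol for the barrier in electronic energy at B3LYP-D3/TZVP in the gas phase (above the reactant as the data set optimised it on its own) came out 2.3 kcal/mol too low. On the carbon-oxygen bond at the carboxyl carbon: the blind forecast of 1.95 Å for C5-O6 at the transition state came out 0.37 Å too long. On the carbon-oxygen bond at the methylene carbon: the forecast of 1.95 Å for C9-O6 came out 0.02 Å too short, which counts as a hit. On the look of the saddle point: the blind forecast that the transition state would be central holds: the transition state is central.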